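`O=C[c:5]1[cH:3][cH:2]o[cH:4]1.C1CC1[CH:1]=[O:7]`

The bonds of this reaction change in a ring of six atoms, C2, C3, C5, C4, O7 and C1, which two molecules contribute between them. Four of the six are carbons of the furan `O=C[c:5]1[cH:3][cH:2]o[cH:4]1`. Its own ring has five atoms: C2, C3, C5, C4 and an oxygen bonded to C2 and to C4. C2, C3 and C4 each carry one hydrogen, and C5 carries a formyl group. That group stands on a ring carbon bonded to C4, and C3 lies between C5 and C2. The remaining two atoms of the six are the carbonyl carbon C1 and the carbonyl oxygen O7 of cyclopropanecarbaldehyde, `C1CC1[CH:1]=[O:7]`. C1 carries one hydrogen and the cyclopropyl ring, bonded directly to it. Between the two molecules, C2-C1 forms and C4-O7 forms. C1-O7 drops to a single bond, C2-C3 drops to a single bond, C5-C4 drops to a single bond, and C3-C5 rises to a double bond. The product is the bicycle `O=C[C:5]1=[CH:3][C@@H:2]2O[C@H:4]1[O:7][C@H:1]2C1CC1`. Its two bridgehead atoms are C2 and C4, and three bridges join them: the oxygen of the former furan, the pair C3 and C5, and the pair C1 and O7. C4 now bears two oxygens, the bridging oxygen and O7, and is an acetal carbon. The formyl group stays on C5, now an alkene carbon bonded to the bridgehead C4. The cyclopropyl ring stays on C1, now a saturated carbon bonded to the bridgehead C2 and to O7. The product is drawn with three stereocentres, at C1, C2 and C4.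

For this reaction's class there is a card, counted over 32 reactions that we computed ourselves; as drawn, each is a hetero-Diels-Alder reaction of a diene with a heterodienophile, and each has a path that joins its two ends; all of them are computed here along the path that takes the exo approach, and pair a furan with an aliphatic aldehyde. At ωB97M-V/def2-TZVP//B3LYP-D3(BJ)/def2-SVP in the gas phase, all energies are electronic; a barrier counts from the separated molecules. The card's median barrier is 26.4 kcal/mol, and eight of ten of its barriers lie between 15.7 kcal/mol and 29.3 kcal/mol. Tried on its own members, each left out in turn, the median of the others misses the calculated barrier by 4.7 kcal/mol on the mean; 38% of these estimates lie within two kcal/mol. For this reaction the estimate, the median of the other members, is 26.3 kcal/mol. Calculated, the barrier is 29.2 kcal/mol. Against the card's middle eight tenths this barrier lies at the span's upper edge. At 2.9 kcal/mol too low, the estimate's miss is smaller than the card's mean error of 4.7 kcal/mol. At the saddle point, C2-C1: between 1.82 Å and 1.96 Å in eight of ten of the card's reactions, 1.86 Å by the card's estimate, 1.92 Å in the calculation; C4-O7: between 1.90 Å and 2.10 Å in eight of ten of the card's reactions, 2.01 Å by the card's estimate, 1.90 Å in the calculation. As judged by how far its bonds have changed, the saddle point is central.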